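The bonds that have to be made and broken can be read from the labelled reaction `C[C:6](=[CH2:9])[CH-:2][N+:5](c1cccnc1)=[CH2:4]>>C[C:6]1=[CH:2][N:5](c2cccnc2)[CH2:4][CH2:9]1`. As drawn, from left to right, this step is a 1,5-electrocyclisation of a C-vinyl azomethine ylide. One bond is new on the product side, C4-C9, which joins the two methylene ends of the reactant, and the drawing shows no atom pair losing its bond outright. What is gone are two double bonds: N5-C4 drops to a single bond, and C6-C9 drops to a single bond. C2-C6 rises to a double bond. The reactant `[CH2:9]=[C:6](C)[CH-:2][N+:5](=[CH2:4])c1cccnc1` is neutral overall, with a positive formal charge on N5 and a negative formal charge on C2. Apart from its pyridyl group, it is an open chain. N5 carries that pyridyl group, attached through a ring carbon that is separated from the ring nitrogen by one further carbon. C2 bears one hydrogen, C6 bears a methyl group, and C4 and C9 each bear two hydrogens. The product `CC1=CN(c2cccnc2)CC1` has no formal charges, and its new ring is five-membered, made up of four carbons and one nitrogen. The two levels differ in how the energy is computed, not in the structures: the geometries are those of B3LYP-D3(BJ)/def2-SVP; the energies are electronic, in the gas phase; each reaction energy is taken between the reactant and the product, each at its lowest located minimum. This step's reaction energy reads -48.0 kcal/mol at M06-2X/def2-TZVP and -49.9 kcal/mol at ωB97M-V/def2-TZVP: a shift of -1.9 kcal/mol. For this class (124 counted steps), the median shift is -3.5 kcal/mol, with eight of ten between -4.4 kcal/mol and -2.1 kcal/mol; this step is among those counted and lies over that span. On a further step of the class, the estimate of the reaction energy at ωB97M-V/def2-TZVP is the value at M06-2X/def2-TZVP less 3.5 kcal/mol, with a margin of 1.4 kcal/mol, as far as that span reaches from the median; the margin is on the shift between the two levels alone, not on how accurate either level is. This step by the rule: -48.0 kcal/mol less 3.5 kcal/mol comes to -51.5 kcal/mol; at ωB97M-V/def2-TZVP the calculation gives -49.9 kcal/mol, a gap of 1.6 kcal/mol, outside the margin.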